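`CCC/[C:7](=[C:8](\C)[N-:4][N+:6]#[C:9]C)[CH3:10]`

The nitrile carbon C9 carries a methyl group and is joined by a triple bond to N6, which bears the formal positive charge. N6 is bonded to N4, which bears the formal negative charge, and N4 is bonded to the vinyl carbon C8. C8 carries a methyl group of its own and is joined by a double bond to C7. C7 carries a propyl chain and the methyl carbon C10, one of whose hydrogens is named H10. Along the chain C10, C7, C8, N4, N6, C9, the carbon that gives up the hydrogen and the carbon that receives it stand at opposite ends.

The reaction as drawn is `CCC/[C:7](=[C:8](\C)[N-:4][N+:6]#[C:9]C)[CH3:10]>>CCC[C:7](/[C:8](C)=[N:4]\[N:6]=[CH:9]\C)=[CH2:10]`.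

As drawn, from left to right, this step is a [1,6] shift of hydrogen from a methyl group, cis to the dipole on the far carbon of the vinyl group, to the nitrile carbon of an N-vinyl nitrile imine, giving an azine.

This shift is one of two rival steps of this nitrile imine, and this calculation does not show it to beat the other, ring closure to a 4H-pyrazole.

As drawn, H10-C9 forms and H10-C10 breaks, while C10-C7 rises to a double bond, C8-N4 rises to a double bond, C7-C8 drops to a single bond and N6-C9 drops from a triple to a double bond.

How high is the saddle point between these two structures? And what becomes of that figure when the kind of energy, the level of theory or the medium is changed?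

Throughout, energies are given in electronic energy at ωB97M-V/def2-TZVP//B3LYP-D3(BJ)/def2-SVP in the gas phase and a barrier is counted from the reactant at its lowest located minimum, unless something else is named. On that footing the shift has a 24.6 kcal/mol barrier at ωB97M-V/def2-TZVP//B3LYP-D3(BJ)/def2-SVP in the gas phase, in electronic energy, above the reactant at its lowest located minimum.

The next entry in the series is a 21.8 kcal/mol barrier at ωB97M-V/def2-TZVP//B3LYP-D3(BJ)/def2-SVP in the gas phase, in electronic energy with zero-point energy, above the reactant at its lowest located minimum. For the same saddle point, the calculation also yields a 20.9 kcal/mol barrier at ωB97M-V/def2-TZVP//B3LYP-D3(BJ)/def2-SVP in the gas phase, in enthalpy, above the reactant at its lowest located minimum.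

The free energy of activation is the difference in Gibbs free energy between the saddle point and the reactant, the quantity that enters the rate constant of transition state theory.

The harmonic treatment brings a 23.4 kcal/mol barrier at ωB97M-V/def2-TZVP//B3LYP-D3(BJ)/def2-SVP in the gas phase, in free energy (harmonic, 1 atm), above the reactant at its lowest located minimum. With the other standard state, the step has a 23.4 kcal/mol barrier at ωB97M-V/def2-TZVP//B3LYP-D3(BJ)/def2-SVP in the gas phase, in free energy (harmonic, 1 M), above the reactant at its lowest located minimum. A separate treatment of the low modes brings a 22.7 kcal/mol barrier at ωB97M-V/def2-TZVP//B3LYP-D3(BJ)/def2-SVP in the gas phase, in free energy (low modes after Grimme, 1 atm), above the reactant at its lowest located minimum. On the other standard state, that treatment gives a 22.7 kcal/mol barrier at ωB97M-V/def2-TZVP//B3LYP-D3(BJ)/def2-SVP in the gas phase, in free energy (low modes after Grimme, 1 M), above the reactant at its lowest located minimum.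

The structures can also be kept while the level of theory is exchanged. Across the levels, the barrier in electronic energy above the reactant at its lowest located minimum in the gas phase, always with the saddle point and the minima on both sides as optimised at B3LYP-D3(BJ)/def2-SVP, comes to 23.6 kcal/mol at B3LYP-D3(BJ)/def2-SVP, 22.5 kcal/mol at PBE0-D3(BJ)/def2-TZVP, 24.1 kcal/mol at ωB97X-D/def2-SVP, 24.7 kcal/mol at ωB97X-D/def2-TZVP and 24.6 kcal/mol at ωB97M-V/def2-TZVP.

Each value can be set against the level that supplied the geometries.

With B3LYP-D3(BJ)/def2-SVP as the reference, PBE0-D3(BJ)/def2-TZVP//B3LYP-D3(BJ)/def2-SVP gives a barrier, counted from the reactant at its lowest located minimum, that is 1.1 kcal/mol lower, in electronic energy in the gas phase.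

With B3LYP-D3(BJ)/def2-SVP as the reference, ωB97X-D/def2-TZVP//B3LYP-D3(BJ)/def2-SVP gives a barrier, counted from the reactant at its lowest located minimum, that is 1.1 kcal/mol higher, in electronic energy in the gas phase.

With B3LYP-D3(BJ)/def2-SVP as the reference, ωB97X-D/def2-SVP//B3LYP-D3(BJ)/def2-SVP moves the barrier, counted from the reactant at its lowest located minimum, by no more than 0.5 kcal/mol, in electronic energy in the gas phase: the two values count as about the same.

The medium comes last. For acetonitrile, going from the gas phase to a conductor-like polarizable continuum model of acetonitrile at B3LYP-D3(BJ)/def2-SVP, in electronic energy, moves the barrier, counted from the reactant at its lowest located minimum, by 0.6 kcal/mol: the two values count as about the same, and going from the gas phase to the SMD (solvation model based on density) continuum model of acetonitrile at B3LYP-D3(BJ)/def2-SVP, in electronic energy, moves the barrier, counted from the reactant at its lowest located minimum, by 0.2 kcal/mol: the two values count as about the same. For toluene, going from the gas phase to a conductor-like polarizable continuum model of toluene at B3LYP-D3(BJ)/def2-SVP, in electronic energy, moves the barrier, counted from the reactant at its lowest located minimum, by 0.3 kcal/mol: the two values count as about the same, and going from the gas phase to the SMD (solvation model based on density) continuum model of toluene at B3LYP-D3(BJ)/def2-SVP, in electronic energy, moves the barrier, counted from the reactant at its lowest located minimum, by 0.4 kcal/mol: the two values count as about the same.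

The step leads to the azine.

It has a reaction energy of -22.4 kcal/mol at B3LYP-D3(BJ)/def2-SVP in the gas phase, in electronic energy, between the minima at the two ends of the path.

It also has a reaction energy of -28.4 kcal/mol at ωB97M-V/def2-TZVP//B3LYP-D3(BJ)/def2-SVP in the gas phase, in electronic energy, between the minima at the two ends of the path.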